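A: The forecaster saw the structures, the bonds that change, the level, the medium and what was asked. It saw no number of the calculation. The step it faced is `C=C/[C:5](COC)=[CH:8]\[CH:9]=[CH:3]/[CH3:6]>>C=C[C@H:5](COC)/[CH:8]=[CH:9]\[CH:3]=[CH2:6]`.

B: Read it off for me. What sits where?

A: C6 is the methyl carbon at one end of the chain, joined to C3. In the reactant C3 is double-bonded to C9, C9 is singly bonded to C8, and C8 is double-bonded to C5. C5 carries a vinyl group and a methoxymethyl group.

B: And the product?

A: H6 has left C6 and sits on C5, a saturated carbon that bears the vinyl group, the methoxymethyl group, the former H6 and C8. H6-C6 breaks and H6-C5 forms. C6-C3 rises to a double bond, C3-C9 drops to a single bond, C9-C8 rises to a double bond and C8-C5 drops to a single bond.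

A: As drawn, from left to right, this step is a [1,5]-sigmatropic hydrogen shift.

B: What would someone with only that drawing make of the barrier?

A: The forecaster reasoned that H6 must bridge two carbons with only partial bonding to each. It reasoned that this partial bonding would carry the main cost of the barrier. The forecaster argued that the vinyl group would be cut off from the new diene, and that this should put the product uphill and nudge the barrier upward.

B: And the hydrogen in flight?

A: The forecaster pictured H6 roughly midway, with both partial bonds stretched. The forecaster expected H6-C5 to be a little shorter than H6-C6 because the product should lie uphill. The forecaster concluded that the transfer would stay balanced and that the transition state would be central.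

B: Take the height to begin with. What convention do the energies carry?

A: Here, unless something else is named, an energy here is an electronic energy at ωB97M-V/def2-TZVP on geometries from B3LYP-D3(BJ)/def2-SVP in the gas phase and a barrier is counted from the reactant at its lowest located minimum.

B: And the climb?

A: On the geometries optimised at B3LYP-D3(BJ)/def2-SVP, the saddle point's and those of the minima on both sides, the barrier in electronic energy above the reactant at its lowest located minimum in the gas phase comes to 41.2 kcal/mol at B3LYP-D3(BJ)/def2-SVP, 42.7 kcal/mol at B3LYP-D3(BJ)/6-31G(d), 42.3 kcal/mol at M06-2X/6-311+G(d,p), 43.1 kcal/mol at M06-2X/def2-TZVP and 42.6 kcal/mol at ωB97M-V/def2-TZVP. The blind forecast of 37.0 kcal/mol for the barrier in electronic energy above the reactant at its lowest located minimum at ωB97M-V/def2-TZVP//B3LYP-D3(BJ)/def2-SVP in the gas phase was 5.6 kcal/mol too low.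

B: And from end to end?

A: For the step as drawn there is a reaction energy of 6.0 kcal/mol at ωB97M-V/def2-TZVP//B3LYP-D3(BJ)/def2-SVP in the gas phase, in electronic energy, between the reactant and the product, each at its lowest located minimum.

B: Now the hydrogen. Where does it stand on the side it leaves?

A: The computed path starts with H6-C6 at 1.10 Å at the reactant end of the path and then reaches H6-C6 at 1.44 Å at the transition state. The forecast of 1.47 Å for H6-C6 was 0.03 Å too long, which counts as a hit.

B: And on the side where it arrives?

A: The optimised saddle point has H6-C5 at 1.46 Å. The forecast of 1.40 Å for H6-C5 was 0.06 Å too short, which counts as a hit. The path then ends with H6-C5 at 1.11 Å at the product end of the path.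

B: How do the bond orders stand at the saddle point?

A: Charges are IAO charges and bond orders are Wiberg bond orders in the IAO basis, at B3LYP-D3(BJ)/def2-SVP. The saddle point carries H6-C5 with a bond order of 0.43 at the transition state and H6-C6 with a bond order of 0.46. The C6 side of the chain has C6-C3 with a bond order of 1.43 and C3-C9 with a bond order of 1.38. The C5 side has C9-C8 with a bond order of 1.54 and C8-C5 with a bond order of 1.26.

B: What do the charges on the three atoms do?

A: The moving hydrogen has a charge of 0.14 e on H6 at the reactant end of the path and then a charge of 0.13 e on H6 at the transition state. For the carbon it leaves there are a charge of -0.38 e on C6 at the reactant end of the path and then a charge of -0.34 e on C6 at the transition state. For the carbon it reaches there are a charge of -0.02 e on C5 at the reactant end of the path and then a charge of -0.08 e on C5 at the transition state.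

B: How far along is the transfer at the saddle point?

A: H6-C5 has made 47% of its change in bond order, and H6-C6 has made 52% of its change in bond order. On average the two forming and breaking bonds stand at 50% of their change in bond order. The blind forecast that the transition state would be central holds: the saddle point is central.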